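`C[C:3](=[O:1])[C:7](C1OCCO1)=[C:10]=[O:5].FC(F)(F)[CH:6]=[O:2]>>C[C:3]1=[C:7](C2OCCO2)[C:10](=[O:5])[O:2][C@@H:6](C(F)(F)F)[O:1]1`

`C[C:3](=[O:1])[C:7](C1CCC1)=[C:10]=[O:5].FC(F)(F)[CH:6]=[O:2]>>C[C:3]1=[C:7](C2CCC2)[C:10](=[O:5])[O:2][C@@H:6](C(F)(F)F)[O:1]1`

The two reactions shown share their class: either one, taken from left to right as drawn, is a [4+2] cycloaddition of an alpha-oxoketene with a carbonyl compound to a 1,3-dioxin-4-one.

The single change between the two structures is the group on C7: a 1,3-dioxolan-2-yl ring in the 1,3-dioxolan-2-yl member, a cyclobutyl ring in the cyclobutyl member. On the left-hand side of each reaction stand two molecules. One is the alpha-oxoketene, in which C7 links the acetyl carbon C3, double-bonded to O1, with the ketene carbon C10, which ends in O5. The other is trifluoroacetaldehyde, with its carbonyl carbon C6 double-bonded to O2. The right-hand side of each reaction is a single cyclic molecule. Its ring runs through O1, C3, C7, C10, O2 and C6, and C6 is drawn as a stereocentre. Two bonds form: O1-C6 and C10-O2. C3-C7 rises to a double bond. O1-C3, C7-C10 and C6-O2 each drop to a single bond. The changed group stands on C7 on both sides, and C7 is itself an atom whose bonds change, through C3-C7 and C7-C10. The new bond C10-O2 ends on the neighbour of C7, and the new bond O1-C6 lies further off.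

Lower means more negative or less positive, and a lower member is named only where the two differ by more than 1.0 kcal/mol; a reaction energy is, for both members, the difference between the separate, relaxed molecules of the two sides, left-hand side subtracted from right-hand side; only the level changes; the reaction energies stay electronic and in the gas phase; the same structures, those optimised at B3LYP-D3(BJ)/def2-SVP, are used at both levels.

At B3LYP-D3(BJ)/def2-SVP the 1,3-dioxolan-2-yl member shows a reaction energy of -34.7 kcal/mol, the cyclobutyl member one of -36.0 kcal/mol; the difference comes to 1.3 kcal/mol, and the lower value belongs to the cyclobutyl member.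

At ωB97M-V/def2-TZVP, -32.3 kcal/mol is computed as the reaction energy of the 1,3-dioxolan-2-yl member, -34.9 kcal/mol as that of the cyclobutyl member; the cyclobutyl member's reaction energy is the lower of the two, by 2.6 kcal/mol.

The difference, the cyclobutyl member's reaction energy less the 1,3-dioxolan-2-yl member's, is what a formal exchange would cost or give: the cyclobutyl member's reaction forwards together with the 1,3-dioxolan-2-yl member's backwards.

The shifts from B3LYP-D3(BJ)/def2-SVP to ωB97M-V/def2-TZVP are +2.4 kcal/mol (the 1,3-dioxolan-2-yl member) and +1.1 kcal/mol (the cyclobutyl member); the difference reads -1.3 kcal/mol at B3LYP-D3(BJ)/def2-SVP and -2.6 kcal/mol at ωB97M-V/def2-TZVP and so changes by 1.3 kcal/mol.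

In this class, where 824 pairs of 468 reactions are counted, one reaction energy shifts by 1.3 kcal/mol and a pair's difference by 0.6 kcal/mol (median sizes); in eight pairs out of ten the difference changes by 1.4 kcal/mol at most; of 551 pairs with a lower member at B3LYP-D3(BJ)/def2-SVP, that member is still the lower at ωB97M-V/def2-TZVP in 472, the other one in 1, and the call is too close in 78; this pair is part of that count.

Looking ahead to the next pair of this class, the difference at B3LYP-D3(BJ)/def2-SVP is kept as the estimate at ωB97M-V/def2-TZVP, with 1.4 kcal/mol either way covering eight cases out of ten; the lower member stays the lower in 472 of 551 pairs that can be ranked; the 0.6 kcal/mol of a difference compares with 1.3 kcal/mol for a reaction energy on its own: at least double; the counts compare one setting with the other and give no verdict on either level.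

This pair: a change of 1.3 kcal/mol in the difference, within the 1.4 kcal/mol that covers eight pairs in ten; at B3LYP-D3(BJ)/def2-SVP as at ωB97M-V/def2-TZVP, the lower reaction energy belongs to the cyclobutyl member.

How often such an estimate holds was counted on some computed cases of the class; for further cases it may hold less often.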